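`COC(=O)C[C:6]#[N+:4][S-:9].FC(F)(F)[C:2]#[CH:7]>>COC(=O)C[c:6]1[n:4][s:9][cH:7][c:2]1C(F)(F)F`

`COC(=O)C[C:6]#[N+:4][S-:9].c1coc([C:2]#[CH:7])c1>>COC(=O)C[c:6]1[n:4][s:9][cH:7][c:2]1-c1ccco1`

The two reactions drawn here belong to one class: read from left to right, each is a 1,3-dipolar cycloaddition of a nitrile sulfide to an alkyne.

The trifluoromethyl member and the 2-furyl member share one nitrile sulfide, and nothing on it is changed. This molecule is a chain of C6, N4 and S9: C6 is triple-bonded to N4, N4 carries the plus charge and S9 the minus charge. C6 also holds a methylene group, and that methylene leads on to a methyl ester. Neither the methylene nor the ester has a bond drawn as forming or breaking. The partner in each case is a terminal alkyne, with C2 and C7 joined by a triple bond and a hydrogen on C7.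

In both reactions two new bonds form: C6-C2 and S9-C7. No bond is drawn as breaking. C6-N4 and C2-C7 stay in place as bonds of the new ring.

The one thing changed is the group on C2, an atom that takes on a new bond. In the trifluoromethyl member that group is a carbon carrying three fluorines. In the 2-furyl member it is a furan ring of four carbons and one oxygen, attached to C2 through the ring carbon next to the oxygen.

Each product is an isothiazole, a five-membered ring of one nitrogen, one sulfur and three carbons. Going round that ring, N4 is bonded to S9, S9 to C7, C7 to C2, C2 to C6 and C6 back to N4. The changed group ends up on C2, between C6 with its ester side chain and C7 with its hydrogen.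

Gaps of 1.0 kcal/mol or less are left uncalled; each structure is the one optimised at B3LYP-D3(BJ)/def2-SVP, whatever the level of its energy; a barrier means, for both members, the height above the separated molecules; the barriers are told in electronic energy, in the gas phase.

At M06-2X/def2-TZVP, the trifluoromethyl member has a barrier of 6.9 kcal/mol and the 2-furyl member one of 8.6 kcal/mol; the gap is 1.7 kcal/mol, and the lower barrier is the trifluoromethyl member's.

For the trifluoromethyl member the barrier at ωB97M-V/def2-TZVP is 5.5 kcal/mol, for the 2-furyl member it is 6.8 kcal/mol; the trifluoromethyl member's is the lower by 1.3 kcal/mol.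

Set against M06-2X/def2-TZVP, ωB97M-V/def2-TZVP moves the trifluoromethyl member's barrier by -1.4 kcal/mol and the 2-furyl member's by -1.8 kcal/mol; taken as the 2-furyl member's barrier less the trifluoromethyl member's, the gap is +1.7 kcal/mol at M06-2X/def2-TZVP and +1.3 kcal/mol at ωB97M-V/def2-TZVP, a move of 0.4 kcal/mol.

For the 363 pairs counted in this class, which 281 reactions make up, the median size of a barrier's move is 1.9 kcal/mol, that of a gap's move 0.1 kcal/mol; 0.4 kcal/mol or less holds for eight of ten gaps; of the 131 pairs whose gap is called at M06-2X/def2-TZVP, the order is kept at ωB97M-V/def2-TZVP by 108, turned round by none and too close to call for 23; the count holds this pair too.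

As for a further pair of this class, carry the gap over from M06-2X/def2-TZVP to ωB97M-V/def2-TZVP unchanged and allow 0.4 kcal/mol, which covers eight cases of ten; the barriers themselves move at least twice as far: 1.9 kcal/mol in the median against 0.1 kcal/mol; none of these numbers says how accurate either level is.

With 0.4 kcal/mol, the move of this pair's gap lies within the 0.4 kcal/mol that eight of ten keep; and the order stands: the lower barrier is the trifluoromethyl member's at M06-2X/def2-TZVP and at ωB97M-V/def2-TZVP.

How often such an estimate holds was counted on some computed cases of the class; for further cases it may hold less often.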